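`C[Si](C)(C)[N:4]=[N+:7]=[N-:1].c1coc(C[C:8]#[CH:3])n1`

Notes for later, on what "the barrier" means for one saddle point. Five atoms make up the ring in which the bonds change: N4, N7 and N1 from the azide, C3 and C8 from the alkyne. Drawn out, the step is `C[Si](C)(C)[N:4]=[N+:7]=[N-:1].c1coc(C[C:8]#[CH:3])n1>>C[Si](C)(C)[n:4]1[n:7][n:1][cH:3][c:8]1Cc1ncco1`. As drawn, from left to right, this step is a 1,3-dipolar cycloaddition of an azide to an alkyne.

Reading the structures comes next. In `C[Si](C)(C)[N:4]=[N+:7]=[N-:1]` the silicon carries three methyl groups and is bonded to N4, one end of the nitrogen chain. N7 is the middle nitrogen, with the formal plus charge, and N1 is the other end, with the formal minus charge. In `[CH:3]#[C:8]Cc1ncco1` C3 is the terminal alkyne carbon with its hydrogen, and C8 is the inner alkyne carbon. A methylene joins C8 to the carbon between oxygen and nitrogen in the other ring. Two bonds form, N4-C8 and N1-C3, so the nitrogen with the silicon group ends up bonded to the carbon with the methylene. In `C[Si](C)(C)[n:4]1[n:7][n:1][cH:3][c:8]1Cc1ncco1` the atoms N4, N7, N1, C3 and C8 all belong to one ring.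

What is open? How high is the saddle point above the two separated molecules? If the structures stay as they are and only the level of the energy changes, how far does that height move? And where does the step lead?

The setting, unless another is named: electronic energy, ωB97M-V/def2-TZVP//B3LYP-D3(BJ)/def2-SVP, the gas phase, with a barrier measured from the separated molecules. For this saddle point the calculation gives a 19.5 kcal/mol barrier at ωB97M-V/def2-TZVP//B3LYP-D3(BJ)/def2-SVP in the gas phase, in electronic energy, above the separated molecules.

Now the level changes and the atoms stay put: keeping the structures of the saddle point and of the minima on both sides as B3LYP-D3(BJ)/def2-SVP gave them, the barrier in electronic energy above the separated molecules in the gas phase is 12.6 kcal/mol at B3LYP-D3(BJ)/def2-SVP, 19.0 kcal/mol at M06-2X/6-311+G(d,p), 12.7 kcal/mol at PBE0-D3(BJ)/def2-SVP, 16.7 kcal/mol at ωB97X-D/def2-SVP and 19.5 kcal/mol at ωB97M-V/def2-TZVP.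

Each shift gets its own line, counted against the level that supplied the structures. Going from B3LYP-D3(BJ)/def2-SVP to PBE0-D3(BJ)/def2-SVP//B3LYP-D3(BJ)/def2-SVP, in electronic energy in the gas phase, moves the barrier, counted from the separated molecules, by 0.1 kcal/mol: the two values count as about the same. The second comparison starts from the same place. Going from B3LYP-D3(BJ)/def2-SVP to ωB97X-D/def2-SVP//B3LYP-D3(BJ)/def2-SVP, in electronic energy in the gas phase, raises the barrier, counted from the separated molecules, by 4.1 kcal/mol. The third one does too. Going from B3LYP-D3(BJ)/def2-SVP to M06-2X/6-311+G(d,p)//B3LYP-D3(BJ)/def2-SVP, in electronic energy in the gas phase, raises the barrier, counted from the separated molecules, by 6.4 kcal/mol.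

Last note: where the step lands. The path ends on a reaction energy of -62.3 kcal/mol at B3LYP-D3(BJ)/def2-SVP in the gas phase, in electronic energy, between the minima at the two ends of the path. The second figure is a reaction energy of -63.7 kcal/mol at ωB97M-V/def2-TZVP//B3LYP-D3(BJ)/def2-SVP in the gas phase, in electronic energy, between the minima at the two ends of the path.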